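`C[C:8](=[CH2:2])[CH2:9][S:5][C:7]#[N:6]`

Look at one position today, C8, and at the group it carries. In the first structure, `C[C:8](=[CH2:2])[CH2:9][S:5][C:7]#[N:6]>>C[C:8]([CH2:2][N:6]=[C:7]=[S:5])=[CH2:9]`, C8 bears a methyl group. In the second, `COC(=O)C[C:8](=[CH2:2])[CH2:9][S:5][C:7]#[N:6]>>COC(=O)C[C:8]([CH2:2][N:6]=[C:7]=[S:5])=[CH2:9]`, the same carbon bears a (methoxycarbonyl)methyl group, and the reacting atoms are drawn exactly alike.

Where does that group sit relative to the bonds that change? Read the drawing with me. N6-C2 forms and S5-C9 breaks. C8 stands in neither of these bonds: it is the carbon next to both, bonded to C2 on one side and to C9 on the other. In the same step, C8-C2 drops to a single bond, C9-C8 rises to a double bond, N6-C7 drops to a double bond and C7-S5 rises to a double bond. At the transition state of each member the reacting atoms form a ring of six atoms, and C8 is one of them.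

What, then, is open? You have three questions. What does the new group do to the barrier? What does it do to the two bonds at the transition state? And where does the step end?

Energies come in here: read every energy as electronic energy at ωB97M-V/def2-TZVP on geometries from B3LYP-D3(BJ)/def2-SVP in the gas phase unless the sentence names something else, and every barrier as measured from the reactant at its lowest located minimum. Now the barrier. In the calculation, going from the (methoxycarbonyl)methyl member to the methyl member lowers the barrier in electronic energy above the reactant at its lowest located minimum at ωB97M-V/def2-TZVP//B3LYP-D3(BJ)/def2-SVP in the gas phase by 1.3 kcal/mol, from 28.7 kcal/mol to 27.4 kcal/mol.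

Next, the transition states, and you need one convention for them: bond orders are Wiberg bond orders in the IAO basis, at B3LYP-D3(BJ)/def2-SVP. The group stands on C8, and C8 is bonded to C9. The bond to ask about is therefore the one on C9, S5-C9, and then N6-C2.

How do these two bonds stand against each other in the methyl member? At the transition state of the methyl member, N6-C2 is less advanced than S5-C9. Put the same question to the other member: at the transition state of the (methoxycarbonyl)methyl member, N6-C2 is less advanced than S5-C9.

Now lay the two saddle points side by side, bond by bond: the two members are about the same in the mean share of their change in bond order that the two forming and breaking bonds have made, the share of its change in bond order that N6-C2 has made, the share of its change in bond order that S5-C9 has made and the synchronicity, all at the transition state. Where on the path do they stand? The transition state is central in both members.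

And the end of the step? Each product has its nitrogen on C2, its double bond between C8 and C9, and C7 still bonded to both N6 and S5. Comparing the two ends, the calculation has this: the reaction energy in electronic energy between the reactant and the product, each at its lowest located minimum at ωB97M-V/def2-TZVP//B3LYP-D3(BJ)/def2-SVP in the gas phase for the (methoxycarbonyl)methyl member, -4.0 kcal/mol, and that for the methyl member, -3.8 kcal/mol, are about the same.

One more look at the barriers, this time from the level of the geometries, and you can set them beside the pair you saw above: the barrier in electronic energy above the reactant at its lowest located minimum at B3LYP-D3(BJ)/def2-SVP in the gas phase for the (methoxycarbonyl)methyl member, 19.9 kcal/mol, and that for the methyl member, 19.3 kcal/mol, are about the same.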